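How high is the barrier when an amide turns about its carbon-nitrogen bond? Look first at the drawings: `C1C[N:6](C2CCOCC2)[C@H:7]([C:5](=[O:1])[NH:8][c:2]2[nH:4]c3ccc(cc3n2)Cl)C1`, molecule A, and `CC(C)(N1C[C@@H:12]([C:11]([NH:10][c:14]2ccccc2Cc2ccccc2)=[O:9])[C@@H](C1)c1ccc(F)cc1F)C`, molecule B. What do they share? The step, each time, is a turn around the bond from carbon to nitrogen of an N-aryl amide. In both you find a carbonyl carbon attached to a carbon of a pyrrolidine ring, and an amide nitrogen carrying one hydrogen and an aromatic ring. Find the atoms around each axis before you read any value: in molecule A, O1 and C7 stand on C5, with H8 and C2 on N8; in molecule B, O9 and C12 stand on C11, with H10 and C14 on N10. What differs there is the aromatic ring and its neighbours. In molecule A, C2 belongs to a chlorinated benzimidazole whose ring nitrogen carries H4, and N6, bonded to C7, holds a tetrahydropyran ring. You can look for H8 meeting N6 and H4 meeting O1. In molecule B, C14 belongs to a benzene ring with a benzyl group beside it, and the pyrrolidine nitrogen, one carbon away from C12, holds a tert-butyl group, while the other ring carbon beside C12 holds a difluorophenyl ring. Where do the values come from? The neural network potential OrbMol v2 supplied coordinates and energies.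

How high is the first climb? Values are gas-phase electronic energy, measured from the starting minimum. You find a barrier of 22.2 kcal/mol for molecule A. Each barrier comes from one starting conformer only. The step of molecule A ends 11.1 kcal/mol above its start. Where does the carbonyl oxygen go? The side of O1 of molecule A is held by C2 at the start and by H8 at the end. C5-N8 of molecule A reads 1.46 Å at the saddle, against 1.36 Å at the start and 1.39 Å at the end. Now follow the two contacts you marked on the drawing. The contact H8···N6 of molecule A reads 2.6 Å at the saddle point, against 2.1 Å at the start and 3.9 Å at the end. At the start H4···O1 of molecule A is 2.1 Å, at the transition state 4.9 Å, at the end 4.6 Å. What else moves? A turn about N8-C2 of molecule A comes with the motion, and a turn about C5-C7 of molecule A comes with the motion. The potential imitates ωB97M-V/def2-TZVPD.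

Now move to the second drawing. Here you read a barrier of 16.2 kcal/mol for molecule B and a barrier of 9.5 kcal/mol for the way back of molecule B. The second minimum of molecule B sits 6.7 kcal/mol above the first. Which group changes sides? At the start C14 of molecule B stands on the side of O9, and at the end H10 does. At the saddle point C14 and H10 of molecule B straddle the carbonyl plane and lean toward O9. The torsion O9-C11-N10-H10 of molecule B reads 71° in the transition structure, against about 165° at the start and about 5° at the end, and the torsion angle O9-C11-N10-C14 of molecule B reads -59° in the transition structure, against about 15° at the start and about 160° at the end. C11-N10 of molecule B is 1.38 Å at the start, 1.45 Å in the transition structure and 1.38 Å at the end. The sum of the three bond angles at N10 of molecule B is 354° at the start, about 340° at the transition state and 355° at the end. C11-O9 of molecule B moves from 1.21 Å through 1.20 Å in the transition state to 1.22 Å, and at the start C11-C12 of molecule B is 1.53 Å, at the transition state 1.51 Å, at the end 1.52 Å. What else moves? A turn about C12-C11 of molecule B comes with the motion, and a turn about N10-C14 of molecule B comes with the motion. Each molecule has one located transition state here, and more may exist.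

How do the two barriers compare? The barrier of molecule A is 6.0 kcal/mol higher than that of molecule B. Look again at the rings and groups you found in each drawing. The molecules differ in more than the groups beside the axis.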